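`O=[N+]([O-])c1ccc([C@@:9]2(C(F)(F)F)[CH2:5][C:8](=O)[O:3]2)cc1>>O=[C:8]=[CH2:5].O=[N+]([O-])c1ccc([C:9](C(F)(F)F)=[O:3])cc1`

`CC(=O)OC[C@:9]1(C(F)(F)F)[CH2:5][C:8](=O)[O:3]1>>CC(=O)OC[C:9](C(F)(F)F)=[O:3].O=[C:8]=[CH2:5]`

Each of the two reactions drawn here, read from left to right, is a [2+2] cycloreversion of a beta-lactone to a ketene and a carbonyl compound.

The 4-nitrophenyl member and the acetoxymethyl member start from the same core: a four-membered ring of three carbons and one oxygen, with a carbonyl on one of the ring carbons. Going round the ring, O3 is bonded to the carbonyl carbon C8, C8 to the methylene carbon C5, C5 to the quaternary carbon C9, and C9 back to O3. In both members C9 carries a trifluoromethyl group, which stays on that carbon throughout.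

The reaction is the same in both members. Two bonds of the ring break, C5-C9 and O3-C8, and no new bond forms between atoms that were apart. C5-C8 rises to a double bond, and C9-O3 rises to a double bond.

The one group that changes is the second substituent on C9, directly on a reacting atom. In the 4-nitrophenyl member it is a benzene ring joined to C9 through one ring carbon, with a nitro group para to C9. In the acetoxymethyl member it is a methylene carbon joined to C9, and that carbon bears the oxygen of an acetate ester.

C5 and C8, with the carbonyl oxygen on C8, leave as ketene, the same product from both members. The other product is a trifluoromethyl ketone with C9 as its carbonyl carbon and O3 as its carbonyl oxygen, and it carries the 4-nitrophenyl group or the acetoxymethyl group.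

Every barrier below is computed at B3LYP-D3(BJ)/def2-SVP in the gas phase; no structure is optimised anew for the other kind of energy: geometries and harmonic frequencies are those of B3LYP-D3(BJ)/def2-SVP; two barriers that lie 1.0 kcal/mol or less apart count as too close to call; for either member a barrier is the height above the reactant at its lowest located minimum; 298.15 K and 1 atm, ideal gas, are the conditions of the free energies.

In electronic energy, the 4-nitrophenyl member has a barrier of 53.1 kcal/mol and the acetoxymethyl member one of 54.5 kcal/mol; the gap is 1.4 kcal/mol, and the lower barrier is the 4-nitrophenyl member's.

The 4-nitrophenyl member's barrier stands at 49.9 kcal/mol and the acetoxymethyl member's at 51.0 kcal/mol in free energy: the two lie 1.1 kcal/mol apart, and the 4-nitrophenyl member has the lower barrier.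

The change from electronic energy to free energy moves the 4-nitrophenyl member's barrier by -3.2 kcal/mol and the acetoxymethyl member's by -3.5 kcal/mol: the gap (the acetoxymethyl member's barrier less the 4-nitrophenyl member's) goes from +1.4 kcal/mol to +1.1 kcal/mol and so moves by 0.3 kcal/mol.

For the 170 pairs counted in this class, which 138 reactions make up, a barrier's move has a median size of 3.4 kcal/mol, a gap's move one of 0.5 kcal/mol, and eight of ten gaps move by no more than 0.8 kcal/mol; among the 129 pairs with a called gap in electronic energy the order is the same in free energy for 115, the other way round for none and too close to call for 14; this pair is among those counted.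

Where a further pair of the class comes in, carry the gap over from electronic energy to free energy unchanged and allow 0.8 kcal/mol, which covers eight cases of ten; a single barrier is another matter: its median move, 3.4 kcal/mol, is at least twice the gap's, 0.5 kcal/mol; what is counted is what the change of the kind of energy does to a pair's gap, not the error of the harmonic treatment.

The gap of this pair moves by 0.3 kcal/mol, which lies within the 0.8 kcal/mol that covers eight cases of ten; the pair's order holds: the 4-nitrophenyl member has the lower barrier in electronic energy and in free energy.

How often such an estimate holds was counted on some computed cases of the class; for further cases it may hold less often.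

Outside that comparison, on the same geometries, the more reliable ωB97M-V/def2-TZVP gives electronic barriers of 57.5 kcal/mol for the 4-nitrophenyl member and 54.3 kcal/mol for the acetoxymethyl member. By those values the acetoxymethyl member has the lower barrier, the reverse of the order found above. In free energy, by the same corrections as above, they become 54.3 kcal/mol for the 4-nitrophenyl member and 50.8 kcal/mol for the acetoxymethyl member, so there the acetoxymethyl member has the lower barrier, the reverse of the order found above.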